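What do the two paths share? They share a starting structure, `FC(F)(F)[C:1]1=[CH:5][CH:3]=[CH:2][C@H:6]1[SiH3:7]`, a five-membered carbon ring with a trifluoromethyl group on C1 and a silyl group on C6, which also carries a hydrogen. They also share one broken bond: Si7-C6 breaks on both paths. C6 has two ring neighbours, C1 and C2, and the ring holds two double bonds, C1-C5 and C3-C2. The silyl group moves to one neighbour or the other, and that is the whole fork.

Path 2 is this reaction: `FC(F)(F)[C:1]1=[CH:5][CH:3]=[CH:2][C@H:6]1[SiH3:7]>>FC(F)(F)[C@:1]1([SiH3:7])[CH:5]=[CH:3][CH:2]=[CH:6]1`. On it Si7-C1 forms, C6-C2 rises to a double bond, C5-C3 rises to a double bond, C1-C5 drops to a single bond and C3-C2 drops to a single bond. In its product C1 carries both the silyl group and the trifluoromethyl group.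

Path 1 is this one: `FC(F)(F)[C:1]1=[CH:5][CH:3]=[CH:2][C@H:6]1[SiH3:7]>>FC(F)(F)[C:1]1=[CH:6][C@H:2]([SiH3:7])[CH:3]=[CH:5]1`. On it Si7-C2 forms, C6-C1 rises to a double bond, C3-C5 rises to a double bond, C2-C3 drops to a single bond and C5-C1 drops to a single bond. In its product C2 carries the silyl group and a hydrogen.

Three things have to be known before anything can be said of this fork. How far has the new bond come at each transition state? How high is each barrier? What differs between the two saddle points?

Progress needs a yardstick: by bond order is meant the Wiberg bond order in the IAO basis, by charge the IAO charge, at B3LYP-D3(BJ)/def2-SVP. Take the bond to C1 on path 2: Si7-C1 has made 50% of its change in bond order at the transition state of path 2. The bond to C2 is its counterpart: Si7-C2 has made 51% of its change in bond order at the transition state of path 1. Where does each saddle point stand between reactant and product? The transition state is central in both paths.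

Now the height, and for that a convention has to stand: unless something else is named, an energy here is an electronic energy at ωB97M-V/def2-TZVP on geometries from B3LYP-D3(BJ)/def2-SVP in the gas phase, and a barrier is counted from the reactant at its lowest located minimum. What do the two barriers come to? Going from path 1 to path 2 raises the barrier in electronic energy above the reactant at its lowest located minimum at ωB97M-V/def2-TZVP//B3LYP-D3(BJ)/def2-SVP in the gas phase by 1.4 kcal/mol, from 12.4 kcal/mol to 13.8 kcal/mol. Path 1 is favoured over path 2, of the paths computed.

What sets the two transition states apart? The bond that both paths break is the place to check, along with the atoms it joins. The two paths are about the same in the share of its change in bond order that Si7-C6 has made, the charge on Si7 and the charge on C6, all at the transition state. The receiving atom is another matter: C1 carries the trifluoromethyl group, and C2 carries a hydrogen. What charge does the receiving atom hold at the saddle point? The calculation has C1 with a charge of -0.16 e at the transition state of path 2, beside C2 with a charge of -0.23 e at the transition state of path 1.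

The two products are different molecules, so what of the energy between each of them and the reactant? The reaction energy in electronic energy between the separate, relaxed molecules of the two sides at ωB97M-V/def2-TZVP//B3LYP-D3(BJ)/def2-SVP in the gas phase on path 1, 0.0 kcal/mol, is lower than that on path 2, 1.3 kcal/mol. One check remains, on the two barriers again: the barrier in electronic energy above the reactant at its lowest located minimum at B3LYP-D3(BJ)/def2-SVP in the gas phase on path 2, 15.5 kcal/mol, is higher than that on path 1, 14.4 kcal/mol.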